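`C/[C:5](=[CH:4]/[C:3](C(F)(F)F)=[O:2])[O:7][C:8](=O)c1ncco1>>C[C:5](/[CH:4]=[C:3](/C(F)(F)F)[O:2][C:8](=O)c1ncco1)=[O:7]`

`C/[C:5](=[CH:4]/[C:3](C(F)(F)F)=[O:2])[O:7][C:8](=O)c1ccccc1F>>C[C:5](/[CH:4]=[C:3](/C(F)(F)F)[O:2][C:8](=O)c1ccccc1F)=[O:7]`

Each of the two reactions drawn here, read from left to right, is a 1,5-shift of an acyl group between the two oxygens of an enol ester of a 1,3-dicarbonyl compound.

What stays the same in the oxazol-2-yl member and the 2-fluorophenyl member is the whole chain and the ester carbonyl. Reading along the reactant: a methyl group on C5, a double bond from C5 to C4, which bears one hydrogen, a single bond from C4 to C3, and on C3 a trifluoromethyl group and the ketone oxygen O2. C5 also carries O7, the ester oxygen, and O7 is bonded to the acyl carbon C8, which keeps its own carbonyl oxygen throughout. Both reactions do the same thing to these atoms: O2-C8 forms and O7-C8 breaks, moving the acyl group from O7 to O2. In the same step, C3-C4 rises to a double bond, C5-O7 rises to a double bond, O2-C3 drops to a single bond and C4-C5 drops to a single bond. The one thing changed is the group on C8, the atom shared by the forming and the breaking bond, so the change sits directly on a reacting atom. In the oxazol-2-yl member it is a five-membered ring with one nitrogen and one oxygen, joined through the ring carbon between them. In the 2-fluorophenyl member it is a benzene ring with fluorine on the carbon next to the point of attachment. Each product is an enol ester again, now on O2, with C3 bearing the trifluoromethyl group, and C5 is a methyl ketone carbon with O7 as its carbonyl oxygen.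

A gap is called only where it is larger than 1.0 kcal/mol; for either member a barrier is the height above the reactant at its lowest located minimum; the kind of energy and the level stay the same throughout: electronic energy, at B3LYP-D3(BJ)/def2-SVP; one set of geometries, from the gas phase, serves both media.

The barriers in the gas phase are 16.2 kcal/mol for the oxazol-2-yl member and 13.8 kcal/mol for the 2-fluorophenyl member; between the two lies a gap of 2.4 kcal/mol, the 2-fluorophenyl member being the lower.

In a conductor-like polarizable continuum model of acetonitrile the calculation gives 16.7 kcal/mol for the oxazol-2-yl member and 14.7 kcal/mol for the 2-fluorophenyl member: the 2-fluorophenyl member has the lower barrier, by 2.0 kcal/mol.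

The oxazol-2-yl member's barrier moves by +0.5 kcal/mol from the gas phase to the conductor-like model of acetonitrile, the 2-fluorophenyl member's by +0.9 kcal/mol; the 2-fluorophenyl member's barrier less the oxazol-2-yl member's makes a gap of -2.4 kcal/mol before the change and of -2.0 kcal/mol after, a move of 0.4 kcal/mol.

Among 311 counted pairs that 235 reactions of the class form, the sizes of the moves have these medians: 0.5 kcal/mol for a barrier, 0.3 kcal/mol for a gap; for eight of ten gaps the move is 0.8 kcal/mol or less; the order that is called in the gas phase, in 175 pairs, stands in the conductor-like model of acetonitrile in 149, is turned round in none and is too close to call in 26; the count takes in this pair too.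

Where a further pair of the class comes in, the estimate of the gap in the conductor-like model of acetonitrile is the gap in the gas phase, to within 0.8 kcal/mol in eight cases of ten; against a gap's 0.3 kcal/mol, a barrier's own median move is 0.5 kcal/mol: more, but not twice as much; what is counted is what the change of medium does to a pair's gap, not the error of the continuum model.

Worked on this pair: a move of 0.4 kcal/mol, within the allowance of 0.8 kcal/mol; the order of the two holds, with the 2-fluorophenyl member the lower in the gas phase as in the conductor-like model of acetonitrile.

How often such an estimate holds was counted on some computed cases of the class; for further cases it may hold less often.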